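`[Rh+2:4]<-1<-2<-3<-4(<-[c]5([c]1(C)[c-]4(C)[c]2([c]35C)C)C)(<-[n:6]1ccccc1-c1[cH:1]c(NC)nc(NC2CCCCC2)n1)[O:3]C(=[O:5])C(C)(C)C`

The pyridine nitrogen N6 of the substrate sits on Rh4, and the pyrimidine ring that carries C1 hangs from the pyridine ring, with a methylamino group on the carbon beside C1: `[Rh+2:4]<-1<-2<-3<-4(<-[c]5([c]1(C)[c-]4(C)[c]2([c]35C)C)C)(<-[n:6]1ccccc1-c1[cH:1]c(NC)nc(NC2CCCCC2)n1)[O:3]C(=[O:5])C(C)(C)C>>[Rh+2:4]<-1<-2<-3<-45(<-[O:3]=C(C(C)(C)C)[OH:5])(<-[c-]6([c]1(C)[c]2(C)[c]4([c]63C)C)C)<-[n:6]1ccccc1-c1[c:1]5c(NC)nc(n1)NC1CCCCC1`. The ligands on Rh4 at the start include pentamethylcyclopentadienyl and pivalate. A neural network potential named OrbMol v2 yielded both energies and geometries. Though it is not drawn, at the start C1 is in contact with Rh4. The change drawn is a metalation of an aromatic carbon by rhodium, with the proton passed to a bound carboxylate. In the drawing Rh4-C1 and H1-O5 form while C1-H1 breaks. The new chelate ring runs through N6 and C1, and pivalic acid stays on Rh4 through O3. Opening the carboxylate chelate comes before this step and is not in the barrier.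

A forecaster who saw the structures, the kind of step and a remark on the starting form, and no number, took the metal for a cationic, electron-poor centre, with the pyridine nitrogen anchoring the substrate and holding C1 near Rh4 from the start. It regarded the pivalate as a strongly basic carboxylate, its bulky alkyl group donating electrons, so that O5 should take H1 readily through a compact ring of atoms. It judged C1 nucleophilic, flanked on one side by a ring carbon with an electron-rich substituent, and so pictured an electrophilic cleavage with a fairly short Rh4-C1 distance at the saddle, C1-H1 stretched only moderately and the proton roughly shared with O5. Because the start was a pre-organised, touching complex, it left any cost of rotating the aryl group or detaching the ligand out of the barrier and called the climb modest. It then raised that estimate a little, reasoning that the methylamino group beside C1 added crowding against the methylated ring and might hydrogen-bond to the carboxylate in the start. For the end it weighed a strong metal-aryl bond and a new metallacycle against the lost charge-stabilising carboxylate bond, with only a neutral acid left on the metal, and it judged the step close to thermoneutral, slightly downhill.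

The remaining steps of the cycle were left out. The complex carries a single positive charge overall, with no counterion. OrbMol v2 imitates ωB97M-V/def2-TZVPD; a small network taught at that level on like steps corrected its electronic energies. Electronic energies contain no zero-point energy, and a hydrogen moves in this step. The measure is gas-phase electronic energy, from the first minimum. The computation yields a climb of 7.6 kcal/mol to the saddle point and a return barrier of 6.2 kcal/mol. The path started from a single initial conformer. On the barrier the forecaster named 12.0 kcal/mol, which is 4.4 kcal/mol too high. The second minimum sits 1.4 kcal/mol above the first. The guess of -1.5 kcal/mol for the end minus the start was 2.9 kcal/mol too low.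

The geometry begins with the atoms around the metal. Rh4-O3 goes from 2.07 Å in the reactant form to 2.10 Å at the saddle point and to 2.16 Å in the product form. At the saddle point the angle O3-Rh4-C1 comes to 95°. The angle N6-Rh4-C1 is 77° at the saddle point and 78° in the product form. The proton then travels between C1 and O5. The angle C1-H1-O5 is 178° at the saddle. H1-O5 passes from 1.25 Å at the saddle to 1.00 Å in the product form. Rh4-C1 comes to 2.12 Å at the transition state, against 2.29 Å in the reactant form and 2.05 Å in the product form. On Rh4-C1 at the transition state the forecaster said 2.22 Å, which is 0.10 Å too long. C1-H1 passes from 1.09 Å in the reactant form to 1.37 Å at the saddle. For C1-H1 at the transition state the guess was 1.36 Å, 0.01 Å too short.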